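`C[C:7](C)([O:5]O)[C:9](N)=[O:2]`

The step starts from a single molecule, a primary amide in which C7 bears two methyl groups and a hydroperoxy group, attached through O5, and stands next to the amide carbon C9, which bears an amino group and the double-bonded oxygen O2: `C[C:7](C)([O:5]O)[C:9](N)=[O:2]>>C[C:7]1(C)[O:2][C@:9]1(N)[O:5]O`. The steps of one class all share one pattern of changing bonds between the same elements; in this step two carbon-oxygen bonds form, a carbon-oxygen bond breaks and a carbon-oxygen double bond becomes a single bond; the members are steps that start from one molecule, taken from two public data sets and computed anew. In the steps of one class the same bonds change and the same ones share an atom; the members have at most 10 non-hydrogen atoms.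

O5, the oxygen that ties the hydroperoxy group to the carbon skeleton, changes carbon: C7-O5 breaks and C9-O5 forms, in the same step. The carbonyl oxygen O2 is taken up by the neighbouring carbon: C7-O2 forms, and C9-O2 drops to a single bond. Each of the four reacting atoms, C7, C9, O2 and O5, stands in two of the four changing bonds. At the saddle point the reacting atoms form a ring of four atoms.

The product is an epoxide, with a new ring of three atoms made up of C7, C9 and O2. In it C7 bears the two methyl groups, and C9 bears the amino group and the hydroperoxy group, now bound through O5. C9 is drawn with a defined configuration, a stereocentre that the reactant lacks.

Barriers from the minimum at the reactant end of the path, in electronic energy, in the gas phase, on geometries optimised at B3LYP-D3(BJ)/def2-SVP. Between M06-2X/def2-TZVP and ωB97M-V/def2-TZVP this step's barrier moves by -3.3 kcal/mol: from 75.0 kcal/mol to 71.7 kcal/mol. For that change the class's median is -3.0 kcal/mol over 72 steps computed alike; eight of ten lie between -3.9 kcal/mol and -2.4 kcal/mol; this step lies inside that span. For a next step computed alike expect the barrier at ωB97M-V/def2-TZVP within 0.9 kcal/mol of its barrier at M06-2X/def2-TZVP plus the class's median: eight of ten or more of the counted steps lay inside. This step's own barriers, 75.0 kcal/mol at M06-2X/def2-TZVP and 71.7 kcal/mol at ωB97M-V/def2-TZVP, differ by 3.3 kcal/mol; once the median is added the distance is 0.3 kcal/mol (the sum: 72.0 kcal/mol): within the allowance. This step is itself among the 72 steps counted.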